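`C[C:2](=O)/[N+:3]([O-:4])=[N:1]\O`

Two bonds carry this rearrangement: C2-O4 forms and C2-N3 breaks. In the starting material `C[C:2](=O)/[N+:3]([O-:4])=[N:1]\O` the acetyl carbon C2 is attached to N3, the nitrogen that bears the formal positive charge, and O4 is the negatively charged oxygen on that same nitrogen. In the product `C[C:2](=O)[O:4]/[N:3]=[N:1]/O` the acetyl group is attached to O4, and both formal charges are gone. The acetyl group therefore moves from N3 to the neighbouring oxygen, while N1 keeps its hydroxyl group throughout. At the saddle point the reacting atoms C2, N3 and O4 form a ring of three atoms.

As someone who makes compounds and reads calculations only when they help me, I have plain questions. How high is the climb for this acyl shift? What does the product end of the path give back? And how does the barrier change when the same structures are handed to another functional with another basis set? The saddle point and the minima on both sides of it were optimised at B3LYP-D3(BJ)/def2-SVP, and the other levels are single points on those geometries.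

The convention has to be settled before any value is quoted: energies are given in electronic energy at B3LYP-D3(BJ)/def2-SVP in the gas phase, unless something else is named, and a barrier is counted from the minimum at the reactant end of the path.

For the climb, on the geometries optimised at B3LYP-D3(BJ)/def2-SVP, the saddle point's and those of the minima on both sides, the barrier in electronic energy above the minimum at the reactant end of the path in the gas phase comes to 21.1 kcal/mol at M06-2X/def2-TZVP, 20.3 kcal/mol at ωB97M-V/def2-TZVP and 22.3 kcal/mol at B3LYP-D3(BJ)/def2-SVP.

Now the other end of the path. At the geometry's own level the calculation gives a reaction energy of -19.3 kcal/mol in electronic energy between the minima at the two ends of the path at B3LYP-D3(BJ)/def2-SVP in the gas phase. The next functional gives a reaction energy of -25.1 kcal/mol in electronic energy between the minima at the two ends of the path at M06-2X/def2-TZVP//B3LYP-D3(BJ)/def2-SVP in the gas phase. The remaining one gives a reaction energy of -24.4 kcal/mol in electronic energy between the minima at the two ends of the path at ωB97M-V/def2-TZVP//B3LYP-D3(BJ)/def2-SVP in the gas phase.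

That leaves the shifts in the barrier against the level at which the geometries were found, taken in the same order. According to the calculation, going from B3LYP-D3(BJ)/def2-SVP to M06-2X/def2-TZVP//B3LYP-D3(BJ)/def2-SVP, in electronic energy in the gas phase, lowers the barrier, counted from the minimum at the reactant end of the path, by 1.2 kcal/mol. For the other functional, going from B3LYP-D3(BJ)/def2-SVP to ωB97M-V/def2-TZVP//B3LYP-D3(BJ)/def2-SVP, in electronic energy in the gas phase, lowers the barrier, counted from the minimum at the reactant end of the path, by 2.0 kcal/mol.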